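`[Pd+:6]([c:5]1ccc2c(ccn2C(=O)/C=C/c2ccccc2)c1)(<-[P:4](C(C)(C)C)(C(C)(C)C)C(C)(C)C)<-[OH:2][B-:3](O)(O)[c:1]1cccs1`

Three groups sit next to Pd6 at the start: a phosphine attached through P4, an indole attached through its ring carbon C5, and a hydroxyl oxygen, O2, which also belongs to the boron centre. The step is drawn here. `[Pd+:6]([c:5]1ccc2c(ccn2C(=O)/C=C/c2ccccc2)c1)(<-[P:4](C(C)(C)C)(C(C)(C)C)C(C)(C)C)<-[OH:2][B-:3](O)(O)[c:1]1cccs1>>[Pd:6]([c:5]1ccc2c(ccn2C(=O)/C=C/c2ccccc2)c1)(<-[P:4](C(C)(C)C)(C(C)(C)C)C(C)(C)C)([c:1]1cccs1)<-[OH:2][B:3](O)O` The indole meets Pd6 on its benzene ring, and its nitrogen carries a cinnamoyl group, in which a carbonyl leads through an alkene to a phenyl ring. P4 belongs to tri-tert-butylphosphine. Four groups surround B3 at the start: O2, two further hydroxyl groups and a thiophene ring, attached through C1, the ring carbon beside sulfur. The starting drawing places a positive charge on palladium and a negative charge on boron, and the final drawing carries no charges. In that final drawing, Pd6 holds four groups, while B3 holds three oxygens, with O2 still attached to Pd6. The step is a transmetalation, in which an aryl group moves from boron to palladium. C1 leaves B3 for Pd6. This is one step of the cycle, from a complex taken as formed.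

The drawing leaves several questions open. How far has C1 travelled at the top of the path, and how are the groups arranged around Pd6 there? Does boron stay pyramidal at that point, or has it begun to open towards a planar shape? What does the move cost in energy, and where does it finish?

The answer takes the bonds of the moving carbon first. Pd6-C1 goes from 2.32 Å in the form it leaves to 2.13 Å at the transition state and to 2.02 Å in the form it reaches. In the form it leaves C1-B3 is 1.66 Å, at the transition state 1.96 Å. The arrangement at the metal comes next. Pd6-C5 stays at 1.97 Å throughout. Around Pd6, C1 faces P4 and O2 faces C5 at the transition state. The angle P4-Pd6-C1 goes from 177° at the transition state to 175° in the form it reaches. The readings at boron and phosphorus complete the shape. At the transition state the total of the angles between the oxygens at B3 comes to 341°; it is 331° in the form it leaves and 360° in the form it reaches. Pd6-P4 reads 2.38 Å at the transition state, against 2.34 Å in the form it leaves and 2.46 Å in the form it reaches.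

The energies remain. Gas phase and electronic energy hold throughout, and the start of the step is the zero. The neural network potential OrbMol v2 stands in for ωB97M-V/def2-TZVPD throughout; only one starting conformer was followed. The path from the start crosses a barrier of 6.8 kcal/mol, and the profile gives 13.2 kcal/mol for the reverse step. Counted from the start, the final form is 6.4 kcal/mol lower.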